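`C1COC([CH2:9][OH:4])O1.C1CC1[N:8]=[CH2:5]>>C1COC([CH:9]=[O:4])O1.C1CC1[NH:8][CH3:5]`

`C1CC1[CH2:9][OH:4].C1CC1[N:8]=[CH2:5]>>C1CC1[CH:9]=[O:4].C1CC1[NH:8][CH3:5]`

The two reactions shown share their class: either one, taken from left to right as drawn, is an uncatalysed transfer of two hydrogens from an alcohol to an imine.

The 1,3-dioxolan-2-yl member and the cyclopropyl member share one partner on the left-hand side, the imine `[CH2:5]=[N:8]C1CC1`, whose N8 carries a cyclopropyl ring and whose C5 is a methylene end, and one product on the right-hand side, the amine `[CH3:5][NH:8]C1CC1`. Beside the imine, the left-hand side of the 1,3-dioxolan-2-yl member holds the alcohol `[OH:4][CH2:9]C1OCCO1`, and that of the cyclopropyl member holds the alcohol `[OH:4][CH2:9]C1CC1`. Their right-hand sides hold the aldehydes `[O:4]=[CH:9]C1OCCO1` and `[O:4]=[CH:9]C1CC1`, in that order. In both members, H9-C5 forms and H4-N8 forms; H9-C9 breaks and O4-H4 breaks. C9-O4 rises to a double bond, and C5-N8 drops to a single bond. The one group that is changed stands on C9. In the 1,3-dioxolan-2-yl member it is a five-membered ring with two oxygens, joined to C9 through the ring carbon between them; in the cyclopropyl member it is a three-membered carbon ring. On each side of each reaction, the group sits directly on C9, an atom whose bonds change, and next to O4. C5 and N8 belong to the other molecule.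

One definition serves both members: right-hand side less left-hand side, taken between the separate, relaxed molecules of the two sides; what is compared throughout is the reaction energy at B3LYP-D3(BJ)/def2-SVP in the gas phase; the four numbers rest on the structures optimised at B3LYP-D3(BJ)/def2-SVP, on which the harmonic frequencies are computed at the same level; which member has the lower, that is the more negative, reaction energy is said only for differences above 1.0 kcal/mol; zero-point correction means adding, for each molecule, the energy that its harmonic vibrations keep at absolute zero.

In electronic energy the reaction energy of the 1,3-dioxolan-2-yl member is -0.6 kcal/mol and that of the cyclopropyl member -11.4 kcal/mol: the cyclopropyl member is lower in reaction energy by 10.8 kcal/mol.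

In the zero-point-corrected energy the 1,3-dioxolan-2-yl member shows a reaction energy of -1.0 kcal/mol, the cyclopropyl member one of -11.4 kcal/mol: a difference of 10.4 kcal/mol, and the cyclopropyl member lies lower.

The difference, the cyclopropyl member's reaction energy less the 1,3-dioxolan-2-yl member's, is itself a reaction energy: that of a formal exchange, the cyclopropyl member's reaction run forwards and the 1,3-dioxolan-2-yl member's run backwards.

The shifts from electronic energy to the zero-point-corrected energy are -0.4 kcal/mol (the 1,3-dioxolan-2-yl member) and 0.0 kcal/mol (the cyclopropyl member); that takes the difference from -10.8 kcal/mol to -10.4 kcal/mol: a change of 0.4 kcal/mol.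

For this class the count runs over 133 pairs, which draw on 123 reactions: signs aside, the median is 0.3 kcal/mol for a reaction energy's shift and 0.2 kcal/mol for a difference's change, and 0.3 kcal/mol bounds the change in eight pairs out of ten; for the 91 pairs that can be ranked in electronic energy, the ranking in the zero-point-corrected energy is the same in 90, reversed in none and too close to call in 1; that count includes this pair.

In the case of one more pair from this class, no correction is applied: the difference in electronic energy is taken over in the zero-point-corrected energy, and eight times out of ten that misses by 0.3 kcal/mol or less; of the 91 ranked pairs the ranking survives in 90; the 0.2 kcal/mol of a difference compares with 0.3 kcal/mol for a reaction energy on its own: larger, though not double; what is measured is the change of the kind of energy, not the error of the harmonic treatment.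

For this pair the rule is off by 0.4 kcal/mol, a miss outside the 0.3 kcal/mol that covers eight pairs in ten; the ranking is the same both times: the cyclopropyl member lies lower in electronic energy and in the zero-point-corrected energy.

How often such an estimate holds was counted on some computed cases of the class; for further cases it may hold less often.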